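Which bonds have to be made and which broken in `c1coc([C:9]([CH:8]=[CH2:6])=[O:4])c1.C1C[CH:5]=[CH:7]1>>c1coc([C:9]2=[CH:8][CH2:6][C@H:7]3CC[C@H:5]3[O:4]2)c1`? Two bonds form: C6-C7 and O4-C5. No bond breaks outright. C6-C8 drops to a single bond, C9-O4 drops to a single bond, C7-C5 drops to a single bond, and C8-C9 rises to a double bond.

Where do these atoms sit in the two partners? In `[CH2:6]=[CH:8][C:9](=[O:4])c1ccco1`, C9 is the carbonyl carbon, double-bonded to O4. It is joined to C8 of the vinyl group, whose terminal methylene carbon is C6, and it bears a furan ring through the ring carbon next to the furan oxygen. O4, C9, C8 and C6 thus make a chain of four atoms with a double bond at each end. In `[CH:5]1=[CH:7]CC1`, C5 and C7 are the two alkene carbons of a four-membered ring, and the other two ring atoms are methylene groups.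

What does the product contain? In `[CH:8]1=[C:9](c2ccco2)[O:4][C@@H:5]2CC[C@@H:7]2[CH2:6]1`, a six-membered ring runs through O4, C9, C8, C6, C7 and C5, and it shares C5 and C7 with the four-membered ring, which survives. O4 now joins C9 and C5 by single bonds. The furan ring stays on C9, and each of C5 and C7 is drawn as a stereocentre carrying one hydrogen.

How do the two partners meet? The terminal carbon C6 meets C7, and the oxygen O4 meets C5. C6-C7 and O4-C5 form in the same step. The transition state is endo, and its reacting atoms form a ring of six atoms.

How high does this step stand?

No structure was relaxed in a solvent: each number there rests on single points at the gas-phase geometries and is set against the gas phase; energies are electronic, at B3LYP-D3(BJ)/def2-SVP, the barrier counted from the complex of the two partners; 0.5 kcal/mol or less counts as about the same.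

The calculation gives this step a barrier of 18.1 kcal/mol in the gas phase.

Acetonitrile raises the barrier by 0.3 kcal/mol in the conductor-like model and raises it by 0.2 kcal/mol in SMD: both count as about the same as in the gas phase.

Toluene raises the barrier by 0.2 kcal/mol in the conductor-like model and raises it by 0.2 kcal/mol in SMD: both count as about the same as in the gas phase.

Acetonitrile and toluene leave the barrier about where the other does, 0.1 kcal/mol apart, both in the conductor-like model.

By charge is meant the IAO charge.

The labelled atoms as drawn are O4 and C9 of the carbonyl group, C8 and C6 of the vinyl group, and C5 and C7 of the four-membered ring: at them C6-C7 forms, O4-C5 forms, C6-C8 drops to a single bond, C9-O4 drops to a single bond, C7-C5 drops to a single bond, and C8-C9 rises to a double bond.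

The labelled atoms bear 0.14 e less charge, whatever its sign, at the transition state than at the reactant end of the path.

Take 100 steps computed alike whose labelled atoms bear over 0.10 e less charge, signs aside, at the transition state: acetonitrile in the conductor-like model lowers the barrier in 31 of them, leaves it about the same in 36 and raises it in 33; this step is among the 36 with about the same barrier; in SMD acetonitrile leaves this step's barrier about the same.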